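`COC/[CH:8]=[CH:1]\[O:7][CH2:5]/[CH:6]=[CH:2]/C`

I start with the bonds. C8-C2 forms. O7-C5 breaks. Those are the two events that carry the step, and everything else is a change of bond order around them.

I write the reactant with its labels: `COC/[CH:8]=[CH:1]\[O:7][CH2:5]/[CH:6]=[CH:2]/C`. C8 is double-bonded to C1, C1 carries O7, O7 carries the methylene C5, C5 is joined to C6, and C6 is double-bonded to C2. That is a chain of six atoms with C8 and C2 at its ends. C8 bears the methoxymethyl group. C2 bears a methyl group.

Now the product: `COC[C@H:8]([C@H:2](C)[CH:6]=[CH2:5])[CH:1]=[O:7]`. C1-O7 rises to a double bond, which gives the aldehyde. C5-C6 rises to a double bond, which gives the terminal vinyl group. C8-C1 drops to a single bond. C6-C2 drops to a single bond. C8 and C2 become two neighbouring stereocentres.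

At the saddle point the reacting atoms form a ring of six atoms, and its shape is a chair. The saddle point and the minima on both sides were optimised at B3LYP-D3(BJ)/def2-SVP in the gas phase. The other levels are single points on those structures.

What do I want to know? How high is the barrier? And what does each other level do to it?

I fix the convention before any energy: barriers are counted from the reactant at its lowest located minimum; unless something else is named they are given in electronic energy, in the gas phase, at B3LYP-D3(BJ)/def2-SVP.

I take the shifts one level after another, beginning with the same functional family. In the calculation, going from B3LYP-D3(BJ)/def2-SVP to B3LYP/6-31G(d)//B3LYP-D3(BJ)/def2-SVP, in electronic energy in the gas phase, raises the barrier, counted from the reactant at its lowest located minimum, by 5.0 kcal/mol (this shift includes the effect of dropping the dispersion correction). With the dispersion term kept, going from B3LYP-D3(BJ)/def2-SVP to B3LYP-D3(BJ)/6-31G(d)//B3LYP-D3(BJ)/def2-SVP, in electronic energy in the gas phase, moves the barrier, counted from the reactant at its lowest located minimum, by 0.9 kcal/mol, which counts as about the same. Next the hybrid on the geometry's own basis set: going from B3LYP-D3(BJ)/def2-SVP to PBE0-D3(BJ)/def2-SVP//B3LYP-D3(BJ)/def2-SVP, in electronic energy in the gas phase, raises the barrier, counted from the reactant at its lowest located minimum, by 3.5 kcal/mol. Then the last family, in its two basis sets. Going from B3LYP-D3(BJ)/def2-SVP to M06-2X/6-31G(d)//B3LYP-D3(BJ)/def2-SVP, in electronic energy in the gas phase, raises the barrier, counted from the reactant at its lowest located minimum, by 6.7 kcal/mol. Going from B3LYP-D3(BJ)/def2-SVP to M06-2X/6-311+G(d,p)//B3LYP-D3(BJ)/def2-SVP, in electronic energy in the gas phase, raises the barrier, counted from the reactant at its lowest located minimum, by 6.3 kcal/mol.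

Now the barriers themselves, set side by side: keeping the structures of the saddle point and of the minima on both sides as B3LYP-D3(BJ)/def2-SVP gave them, the barrier in electronic energy above the reactant at its lowest located minimum in the gas phase is 24.2 kcal/mol at B3LYP-D3(BJ)/def2-SVP, 29.2 kcal/mol at B3LYP/6-31G(d), 23.3 kcal/mol at B3LYP-D3(BJ)/6-31G(d), 30.5 kcal/mol at M06-2X/6-311+G(d,p), 30.9 kcal/mol at M06-2X/6-31G(d) and 27.6 kcal/mol at PBE0-D3(BJ)/def2-SVP.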